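Look at what sits on the reacting atoms before anything else. On the left you have the alkyne `CO[C:7]#[CH:3]`: a methoxy group on C7, one hydrogen on C3, and a triple bond between these two carbons. Beside it stands diethoxyborane, `CCO[BH:2]OCC`, in which B2 carries two ethoxy groups and H2. On the right you have a single molecule, `CCO[B:2](OCC)/[CH:3]=[CH:7]/OC`. The step drawn here, read from left to right, is a hydroboration of an alkyne by a free monomeric borane, boron and hydrogen adding to one side over four centres.

Which bonds are new on the product side? There are two, C3-B2 and C7-H2. And which bond is gone? That is B2-H2: H2 passes from B2 to C7. The triple bond C3-C7 of the alkyne stands as a double bond in the product. What does each carbon of that double bond carry? C3 bears B2, with its two ethoxy groups, and its own hydrogen; C7 bears the methoxy group and the former H2. How is the double bond drawn? It is drawn trans, with B2 on C3 across from the methoxy oxygen on C7. Does any atom leave the two reactants as a by-product? None does: every atom of both molecules is in the one product.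

Electronic energies in the gas phase are used throughout; by reaction energy is meant the difference between the separate, relaxed molecules of the two sides; only the level of the energy changes: the geometries are those of B3LYP-D3(BJ)/def2-SVP. The reaction energy of this step is -65.5 kcal/mol at B3LYP-D3(BJ)/def2-SVP, -62.3 kcal/mol at ωB97M-V/def2-TZVP; the shift is +3.2 kcal/mol. Over 104 counted steps of this class, the shift has its median at +3.6 kcal/mol; +2.8 kcal/mol to +4.4 kcal/mol holds eight of ten; among those counted, this step lies inside that span. Given a further step of the class, the reaction energy at ωB97M-V/def2-TZVP is estimated as the one at B3LYP-D3(BJ)/def2-SVP plus 3.6 kcal/mol, give or take 0.8 kcal/mol, that span's farthest reach from its median; what the margin covers is the shift's spread among the counted steps, not the error of either level. On this step: -65.5 kcal/mol plus 3.6 kcal/mol gives -61.9 kcal/mol, against -62.3 kcal/mol at ωB97M-V/def2-TZVP; the difference, 0.4 kcal/mol, is inside the margin.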